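In `Br[C:4]#[N+:8][O-:2].CN(C)C(=O)[C:6]#[N:1]>>CN(C)C(=O)[c:6]1[o:2][n:8][c:4](Br)[n:1]1`, a bromine sits on C4, and a dimethylamide group, joined through its carbonyl carbon, sits on C6.

As drawn, from left to right, this step is a 1,3-dipolar cycloaddition of a nitrile oxide to a nitrile.

The nitrile oxide `[O-:2][N+:8]#[C:4]Br` is a chain that runs from the bromine through C4 and N8 to O2, with C4-N8 drawn as a triple bond, a formal plus charge on N8 and a formal minus charge on O2. The nitrile `CN(C)C(=O)[C:6]#[N:1]` has C6 triply bonded to N1, and the amide nitrogen attached to its carbonyl carbon holds two methyl groups. The product `CN(C)C(=O)[c:6]1[n:1][c:4](Br)[n:8][o:2]1` is a single ring of five atoms, in the order O2, N8, C4, N1, C6, and it carries no formal charge. Two bonds are new on the product side: C4-N1 forms between the carbon of the nitrile oxide and the nitrogen of the nitrile, and O2-C6 forms between the oxygen of the nitrile oxide and the carbon of the nitrile. No bond is gone on the product side; C4-N8 and N1-C6, both triple on the reactant side, stand there as ring bonds.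

The energies are electronic, in the gas phase; the geometries come from B3LYP-D3(BJ)/def2-SVP and stay the same at both levels; each reaction energy is taken between the separate, relaxed molecules of the two sides.

The reaction energy of this step is -59.2 kcal/mol at M06-2X/def2-TZVP, -63.2 kcal/mol at ωB97M-V/def2-TZVP: a shift of -4.0 kcal/mol.

Within the class, over 66 counted steps, the median shift is -3.9 kcal/mol, with eight of ten between -4.5 kcal/mol and -2.7 kcal/mol; this step is among those counted and lies inside that span.

Given a further step of the class, the class's rule gives that step's reaction energy at ωB97M-V/def2-TZVP as the one at M06-2X/def2-TZVP less 3.9 kcal/mol, give or take 1.2 kcal/mol (how far that span reaches from its median); what the margin covers is the shift's spread among the counted steps, not the error of either level.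

Worked on this step, -59.2 kcal/mol less 3.9 kcal/mol makes -63.1 kcal/mol, where ωB97M-V/def2-TZVP gives -63.2 kcal/mol, 0.1 kcal/mol away, inside the margin.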